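I begin with the drawing: `c1c2[C@@H](C[C@H](c2ccc1)N(CC#C)C[C:2]#[CH:1])OC(C)=O.c1(F)ccc(C[N:4]=[N+:7]=[N-:6])cc1>>[c:2]1([n:6][n:7][n:4]([cH:1]1)Cc1ccc(cc1)F)CN([C@@H]1C[C@H](c2c1cccc2)OC(=O)C)CC#C`. The substrate stands on the left. Its amine nitrogen carries two propargyl arms and a five-membered ring fused to benzene. That ring also carries an acetate. I look at the arm with C1 and C2. C1 carries the hydrogen, and C2 is joined to the methylene group. The second arm is drawn unchanged. In the fluorobenzyl azide, N4 carries the benzyl group, N7 is the middle nitrogen and N6 is the terminal one. In the product, C1 is bonded to N4 and C2 is bonded to N6. A new ring holds C1, C2, N4, N7 and N6.

In kind, the step is a cycloaddition of an azide to a terminal alkyne that gives the 1,4-triazole.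

Now the forecast. The forecaster saw the structures, the changing bonds, the method and the questions, but no number. The forecaster reasoned that the barrier would be mainly the cost of bending both partners. It expected the azide to lose its linearity and the alkyne to bend at both carbons. The forecaster judged that the propargylic nitrogen should help a little. The fluorobenzyl group was expected to have almost no electronic effect, since its methylene group would insulate it. The forecaster reasoned that dispersion contact between the rings, the acetate and the azide side chain should stabilise the transition state in the gas phase. It concluded that the barrier should lie below that of small azide and alkyne pairs. For the geometry, the forecaster reasoned that N6 could approach closely with no substituent on it. It expected C2-N6 to be the shorter forming bond. It expected C1-N4 to be the longer one, with the substituted nitrogen N4 lagging.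

I go to the numbers now, one at a time.

The source of geometries and energies is OrbMol v2, a neural network potential. The potential approximates ωB97M-V/def2-TZVPD. Energies and geometries both carry a correction from a small network trained on similar steps at the potential's target DFT level. For the energies, barriers count from the separate molecules, as gas-phase electronic energy.

The calculation gives the step a barrier that comes to 13.5 kcal/mol. The blind forecast of 17.0 kcal/mol for the barrier turned out 3.5 kcal/mol too high. The barrier belongs to one starting conformer.

For the overall energy change I have a reaction energy that comes to -83.3 kcal/mol between the separate, relaxed molecules of both sides.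

I commit to the barrier and turn to the saddle point. Bond orders (Wiberg) and charges come from GFN2-xTB. I read a bond order of 0.26 for C1-N4 in the transition state and a bond order of 0.26 for C2-N6. The alkyne and azide bonds come next, with a bond order of 2.59 for C1-C2, a bond order of 1.46 for N4-N7 and a bond order of 2.08 for N7-N6.

Now the distances. The product side has C1-N4 of length 1.35 Å at the path's product end and a C2-N6 distance of 1.36 Å at the path's end. Next comes a C1-N4 distance of 2.15 Å at the saddle. The guess of 2.23 Å for C1-N4 came out 0.08 Å too long. The partner bond shows C2-N6 of length 2.16 Å in the transition structure. The guess of 2.10 Å for C2-N6 ended up 0.06 Å too short.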